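I start with `N(c1cc(C)cc(c1)C)C([C:4]([NH:5][c:1]1c(c2cc(OC)ccc2nc1C)[OH:3])=[O:6])=[O:2]`, case A. From the methoxy group I cross the fused ring pair, past the ring nitrogen, to C1. C1 holds N5, and a neighbouring ring carbon holds the hydroxyl group ending in H3. N5 carries H5 and joins C4, which bears O6. C4 is bonded to a second carbonyl carbon bearing O2, and an amide nitrogen leads on from there to a dimethylated benzene ring.

Then I take `c1c(cc(C(F)(F)F)c(Cl)c1)Cn1nn[c:11]([C:14]([NH:9][c:8]2nn(cc2)C)=[O:12])[cH:13]1`, case B. From the benzene ring with its chlorine and trifluoromethyl group I follow a methylene link to the triazole ring. Its carbon C11 holds C14, which bears O12. C14 joins N9, and N9 carries H9 and C8 of a methylated pyrazole ring.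

In each the step is a turn around the carbon-nitrogen bond of an N-aryl amide. Each nitrogen holds one hydrogen and one ring carbon, and each axis begins at a carbonyl carbon. The neighbours differ: C4 has a carbonyl carbon beside it, C14 has a triazole ring, and only case A has a hydroxyl group on the ring beside its nitrogen. Both energies and geometries stem from a neural network potential named OrbMol v2.

I follow case A first. At the start C1 of case A stands on the side of O6, and at the end H5 does. The measure is gas-phase electronic energy, from the starting form. I locate a saddle point 18.7 kcal/mol above the start for case A. One starting conformer of each molecule was followed. C4-N5 of case A reads 1.42 Å in the transition structure, against 1.35 Å at the start and 1.36 Å at the end. I watch O2 next. H5···O2 of case A goes from 2.2 Å at the start to 3.4 Å in the transition state and to 3.8 Å at the end. The distance H3···O2 of case A reads 2.0 Å at the transition state, against 4.0 Å at the start and 1.8 Å at the end. The second minimum of case A sits 4.6 kcal/mol above the first. The potential imitates ωB97M-V/def2-TZVPD.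

Now I turn to case B. C8 and H9 of case B trade places: C8 is on the side of O12 at the start, H9 at the end. I read a climb of 13.7 kcal/mol to the saddle point for case B and 12.2 kcal/mol for the reverse step of case B. The end of case B lies 1.5 kcal/mol above the start. C14-N9 of case B is 1.37 Å at the start, 1.45 Å in the transition structure and 1.37 Å at the end. The sum of the three bond angles at N9 of case B is 360° at the start, about 335° in the transition structure and 353° at the end. At the saddle point both groups on N9 of case B lean toward O12, one on each face of the carbonyl plane. The torsion O12-C14-N9-H9 of case B moves from about 170° through 65° in the transition structure to about 5°. The torsion angle O12-C14-N9-C8 of case B reads -59° at the transition state, against about 0° at the start and about 150° at the end. The group joined through C8-N9 of case B turns as well. A turn about C14-C11 of case B comes with the motion. The twist about C14-C11 (zero when flat) of case B moves from about 30° through about 0° in the transition state to about 30°. C14-C11 of case B moves from 1.49 Å through 1.47 Å at the transition state to 1.48 Å. Each molecule has a single located transition state here, and more may exist.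

I set the two cases side by side. Case A has the higher barrier, 5.0 kcal/mol above that of case B. I look back at the two drawings. These are different molecules, so a gap in barrier need not come from the axis alone.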